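In `C/[N+:3]([CH2-:2])=[CH:7]/[C:1](C)=O.CC[C:8]#[C:5]C>>CC[C:8]1=[C:5](C)[CH2:2][N:3](C)[C@H:7]1[C:1](C)=O`, the terminal carbon C2 is a bare methylene end with a formal negative charge, N3 bears a methyl group and a formal positive charge, and C7 carries one hydrogen and the acetyl group, joined through C1. On the other partner, C5 bears a methyl group and C8 an ethyl group. The step drawn here, read from left to right, is a 1,3-dipolar cycloaddition of an azomethine ylide to an alkyne. The bonds C7-C8 and C2-C5 form in it, N3-C7 goes from double to single, and C8-C5 is drawn triple on the left and double on the right. The product holds a five-membered ring with one nitrogen atom.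

The forecaster reasoned that the acetyl group would pull electron density from the dipole. The forecaster judged that an unactivated dialkyl alkyne would be a poor partner. The methyl and ethyl groups should make that alkyne less electrophilic than a terminal one and should raise the barrier. The loss of charge separation in the ylide was thought to add stabilisation. The forecaster expected a strong release of energy.

How high is the climb to the saddle point? The setting, unless another is named: electronic energy, ωB97M-V/def2-TZVP//B3LYP-D3(BJ)/def2-SVP, the gas phase, with a barrier measured from the separated molecules. For this step the calculation gives a barrier of 9.2 kcal/mol at ωB97M-V/def2-TZVP//B3LYP-D3(BJ)/def2-SVP in the gas phase, in electronic energy, above the separated molecules. Concerning the height of this barrier, the blind forecast of 14.0 kcal/mol for the barrier in electronic energy above the separated molecules at ωB97M-V/def2-TZVP//B3LYP-D3(BJ)/def2-SVP in the gas phase turned out 4.8 kcal/mol too high.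

The next kind of energy brings in the zero-point term, and the saddle point then stands at a barrier of 10.4 kcal/mol at ωB97M-V/def2-TZVP//B3LYP-D3(BJ)/def2-SVP in the gas phase, in electronic energy with zero-point energy, above the separated molecules. Enthalpy gives a barrier of 9.8 kcal/mol at ωB97M-V/def2-TZVP//B3LYP-D3(BJ)/def2-SVP in the gas phase, in enthalpy, above the separated molecules. The free energy of activation is the free-energy difference between the saddle point and its starting state, and it is the quantity that enters a rate constant. The harmonic treatment yields a barrier of 24.6 kcal/mol at ωB97M-V/def2-TZVP//B3LYP-D3(BJ)/def2-SVP in the gas phase, in free energy (harmonic, 1 atm), above the separated molecules. The Grimme treatment of the low modes yields a barrier of 24.4 kcal/mol at ωB97M-V/def2-TZVP//B3LYP-D3(BJ)/def2-SVP in the gas phase, in free energy (low modes after Grimme, 1 atm), above the separated molecules. A change of standard state leads to a barrier of 22.7 kcal/mol at ωB97M-V/def2-TZVP//B3LYP-D3(BJ)/def2-SVP in the gas phase, in free energy (harmonic, 1 M), above the separated molecules. With both changes in place, the calculation arrives at a barrier of 22.5 kcal/mol at ωB97M-V/def2-TZVP//B3LYP-D3(BJ)/def2-SVP in the gas phase, in free energy (low modes after Grimme, 1 M), above the separated molecules.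

The count can also start from the complex that the two partners form. That zero yields a barrier of 15.2 kcal/mol at ωB97M-V/def2-TZVP//B3LYP-D3(BJ)/def2-SVP in the gas phase, in electronic energy, above the complex of the two partners. In free energy, the same zero yields a barrier of 17.3 kcal/mol at ωB97M-V/def2-TZVP//B3LYP-D3(BJ)/def2-SVP in the gas phase, in free energy (low modes after Grimme, 1 M), above the complex of the two partners.

The step ends with a -61.2 kcal/mol reaction energy at ωB97M-V/def2-TZVP//B3LYP-D3(BJ)/def2-SVP in the gas phase, in electronic energy, between the minima at the two ends of the path. The step also shows a -56.4 kcal/mol reaction energy at B3LYP-D3(BJ)/def2-SVP in the gas phase, in electronic energy, between the minima at the two ends of the path. Its balance comes to a -70.3 kcal/mol reaction energy at ωB97M-V/def2-TZVP//B3LYP-D3(BJ)/def2-SVP in the gas phase, in electronic energy, between the separate, relaxed molecules of the two sides. The blind forecast of -52.0 kcal/mol for the reaction energy in electronic energy between the separate, relaxed molecules of the two sides at ωB97M-V/def2-TZVP//B3LYP-D3(BJ)/def2-SVP in the gas phase turned out 18.3 kcal/mol too high.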